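`Clc1ccc(/[CH:9]=[S+:5]/[O-:4])cc1.FC(F)(F)[C:2]#[CH:7]>>FC(F)(F)[C:2]1=[CH:7][O:4][S:5][C@@H:9]1c1ccc(Cl)cc1`

`Clc1ccc(/[CH:9]=[S+:5]/[O-:4])cc1.CS[C:2]#[CH:7]>>CS[C:2]1=[CH:7][O:4][S:5][C@H:9]1c1ccc(Cl)cc1`

As drawn, from left to right, either reaction is a 1,3-dipolar cycloaddition of a sulfine (a thiocarbonyl oxide) to an alkyne.

Constant across both: the sulfine, the same molecule each time. C9 bears one hydrogen and a phenyl ring with chlorine para to C9. C9 is double-bonded to S5, which carries the formal plus charge, and S5 is singly bonded to O4, which carries the formal minus charge. So the three-atom unit C9, S5, O4 adds across the alkyne. The alkyne is terminal in both: C7 carries a hydrogen, C2 carries the substituent, and C2-C7 is the triple bond.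

Bond changes, identical for the trifluoromethyl member and the methylthio member: two bonds form, C9-C2 and O4-C7. Nothing breaks as drawn. C9-S5 drops to a single bond and C2-C7 drops to a double bond. The carbon end of the sulfine lands on the substituted alkyne carbon, the oxygen end on the hydrogen-bearing one.

The one thing changed is the group on C2. In the trifluoromethyl member it is a carbon carrying three fluorines; in the methylthio member, a sulfur carrying a methyl. Either way it sits directly on C2, an atom that gains a bond.

Products: each is a neutral five-membered ring running C2, C7, O4, S5, C9 and back to C2. C7 keeps its hydrogen, and C9 keeps its hydrogen and the chlorophenyl ring.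

For either member a barrier is the height above the separated molecules; at 1.0 kcal/mol or less a gap counts as too close to call; the kind of energy and the level stay the same throughout: electronic energy, at B3LYP-D3(BJ)/def2-SVP; the energies in both media rest on the geometries optimised in the gas phase.

In the gas phase, the trifluoromethyl member has a barrier of 4.4 kcal/mol and the methylthio member one of 6.8 kcal/mol; the trifluoromethyl member's is the lower by 2.4 kcal/mol.

In a conductor-like polarizable continuum model of acetonitrile one finds a barrier of 7.6 kcal/mol for the trifluoromethyl member and of 10.1 kcal/mol for the methylthio member; between the two lies a gap of 2.5 kcal/mol, the trifluoromethyl member being the lower.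

The barriers move by +3.2 kcal/mol for the trifluoromethyl member and by +3.3 kcal/mol for the methylthio member between the gas phase and the conductor-like model of acetonitrile; with its sign, as the methylthio member's barrier less the trifluoromethyl member's, the gap reads +2.4 kcal/mol and then +2.5 kcal/mol: a move of 0.1 kcal/mol.

Taking the counted pairs of the class together, 562 pairs of 457 reactions, the same change of medium moves a barrier by 3.0 kcal/mol in the median and a pair's gap by 0.4 kcal/mol, sizes without sign; eight of ten gaps move by 1.0 kcal/mol or less; 276 of the pairs have a gap that is called in the gas phase: in the conductor-like model of acetonitrile the order is kept in 221 of these, turned round in 1 and too close to call in 54; this pair is one of those counted.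

As for a further pair of this class, the gap in the conductor-like model of acetonitrile is estimated as the gap in the gas phase, plus or minus 1.0 kcal/mol in eight cases of ten; a single barrier is another matter: its median move, 3.0 kcal/mol, is at least twice the gap's, 0.4 kcal/mol; what is counted is how the change of medium carries through a pair, not the error of the continuum model.

This pair's own move of the gap, 0.1 kcal/mol, lies within the 1.0 kcal/mol of eight in ten; and the order stands: the lower barrier is the trifluoromethyl member's in the gas phase and in the conductor-like model of acetonitrile.

How often such an estimate holds was counted on some computed cases of the class; for further cases it may hold less often.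

A basis as small as def2-SVP describes oxidised sulfur poorly. Outside that comparison, on the same geometries, the more reliable ωB97M-V/def2-TZVP gives gas-phase barriers of 14.4 kcal/mol for the trifluoromethyl member and 16.8 kcal/mol for the methylthio member.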